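Which bonds change in `C1CC1[C@@H]1C[C@H:4]2[CH:9]=[CH:3][C@@H:6]1[N:2]=[N:7]2>>C1CC1[C@@H]1C[CH:4]=[CH:9][CH:3]=[CH:6]1.[N:7]#[N:2]`, and what should I carry over to a further step like it?

The step drawn here, read from left to right, is a retro-Diels-Alder loss of dinitrogen from the bicyclic adduct of an azine and an alkene.

Look at C4 and C6, the two carbons that hold the nitrogens in the reactant, `[CH:9]1=[CH:3][C@@H:6]2[N:2]=[N:7][C@H:4]1C[C@H]2C1CC1`. Each bears one hydrogen and stands at a bridgehead of the bicycle. C4 holds N7, the alkene carbon C9 and a methylene carbon; C6 holds N2, the alkene carbon C3 and the ring carbon that carries the cyclopropyl group. The cyclopropyl group stands on that neighbour of C6, and the neighbour of C4 bears hydrogens alone. Three bridges join the two bridgehead carbons: N2 and N7, double-bonded to each other; C3 and C9, the alkene pair; and the methylene carbon with its cyclopropyl-bearing neighbour.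

Two bonds break, C4-N7 and N2-C6, and no new pair of atoms becomes bonded. N7-N2 rises to a triple bond, and that pair leaves as dinitrogen, `N#N`. C4-C9 rises to a double bond, C6-C3 rises to a double bond, and C3-C9 drops to a single bond. The other product, `C1=CC[C@@H](C2CC2)C=C1`, is a cyclohexadiene, a single six-membered ring of carbon atoms.

One set of geometries, optimised at B3LYP-D3(BJ)/def2-SVP, serves both levels; by reaction energy is meant the difference between the separate, relaxed molecules of the two sides; electronic energies in the gas phase are used throughout. For this step the calculation gives a reaction energy of -34.4 kcal/mol at B3LYP-D3(BJ)/def2-SVP and of -40.2 kcal/mol at B3LYP-D3(BJ)/def2-TZVP: a shift of -5.8 kcal/mol. Within the class, over 538 counted steps, the shift has its median at -5.9 kcal/mol; -6.4 kcal/mol to -5.3 kcal/mol holds eight of ten; this step is among those counted and lies inside that span. With a further step of this class in hand, take 5.9 kcal/mol off its reaction energy at B3LYP-D3(BJ)/def2-SVP to estimate the one at B3LYP-D3(BJ)/def2-TZVP, give or take 0.6 kcal/mol (how far the span above reaches from its median); such a margin covers the move from one level to the other and says nothing of the error left at the second. Applied to this step, the rule turns -34.4 kcal/mol into -40.3 kcal/mol (less 5.9 kcal/mol), against -40.2 kcal/mol at B3LYP-D3(BJ)/def2-TZVP; 0.1 kcal/mol apart, inside the margin.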